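`C[N+:6]([C-:3](Oc1ccccc1)[CH:1]=[CH2:8])=[CH2:9]`

On the structures as drawn, a phenoxy group and a vinyl group sit on C3, a methyl group and a methylene end sit on N6, and C3 is bonded to N6: `C[N+:6]([C-:3](Oc1ccccc1)[CH:1]=[CH2:8])=[CH2:9]>>C[N:6]1[C:3](Oc2ccccc2)=[CH:1][CH2:8][CH2:9]1`. The step drawn here, read from left to right, is a 1,5-electrocyclisation of a C-vinyl azomethine ylide.

Take the reactant, `C[N+:6]([C-:3](Oc1ccccc1)[CH:1]=[CH2:8])=[CH2:9]`. Its reacting atoms form an open chain of five, running C9, N6, C3, C1, C8. N6 carries a formal positive charge and C3 a formal negative charge, and the molecule as a whole is neutral. C9 is double-bonded to N6 and bears two hydrogens. C1 is double-bonded to C8; C1 bears one hydrogen and C8 bears two. The two ends of the chain, C9 and C8, therefore carry hydrogens and nothing else, and as drawn they are not bonded to each other. The phenoxy group hangs on C3 through its oxygen, and its phenyl ring stands outside the chain. The methyl group on N6 stands outside the chain as well. Neither of these two groups has a bond on the list of changes.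

Four bonds change, and reactant and product are isomers. C9-C8 forms, a new carbon-carbon single bond that joins the two ends of the chain. C3-C1 rises to a double bond. N6-C9 drops to a single bond. C1-C8 drops to a single bond.

The product, `C[N:6]1[CH2:9][CH2:8][CH:1]=[C:3]1Oc1ccccc1`, has a new five-membered ring of one nitrogen and four carbons. C3 now bears the phenoxy group and its double bond to C1, N6 bears the methyl group and no formal charge, and C3 no longer has one either.

Barriers from the reactant at its lowest located minimum, in electronic energy, in the gas phase, on geometries optimised at B3LYP-D3(BJ)/def2-SVP.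

11.7 kcal/mol at B3LYP-D3(BJ)/def2-SVP, 12.6 kcal/mol at B3LYP-D3(BJ)/def2-TZVP: this step's barrier moves by +0.9 kcal/mol between the two.

Of its class 93 steps are computed alike: for them that move has a median of +0.5 kcal/mol, and eight of ten lie between +0.3 kcal/mol and +1.0 kcal/mol: this step lies inside that span.

Between B3LYP-D3(BJ)/def2-SVP and B3LYP-D3(BJ)/def2-TZVP the class's median move is small, +0.5 kcal/mol: on a next step of this class computed alike it is the allowance that counts: 0.5 kcal/mol around the barrier at B3LYP-D3(BJ)/def2-SVP with the median added, as in eight of ten or more of these steps.

For this step too the sum came within the allowance: 12.2 kcal/mol, 0.4 kcal/mol from its barrier at B3LYP-D3(BJ)/def2-TZVP; with nothing added the two barriers lie 0.9 kcal/mol apart; this step is itself among the 93 steps counted.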